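Here is the problem as it is set. We have the step `O=C[CH2:3][C:1]#[C:8][CH2:7]O>>[H][H].O=C[CH:3]=[C:1]=[C:8]=[CH:7]O`, in which one open-chain molecule gives up two hydrogen atoms as dihydrogen. Barriers are counted from the reactant as the data set optimised it; unless something else is named they are given in electronic energy, in the gas phase, at B97-D3/def2-mSVP. The energies at B97-D3/def2-mSVP are those of the data set of Grambow, Pattanaik and Green; the set checked that the motion of the imaginary mode fits the bonds that change and reports no path followed down from the saddle point; bond orders, charges and any energy named at B3LYP-D3(BJ)/def2-SVP are ours, on the data set's geometries. How high is the barrier of this step, and what is its reaction energy?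

Let us read the structures before anything else. The reactant `O=C[CH2:3][C:1]#[C:8][CH2:7]O` has a triple bond C8-C1 in the middle of the chain. On one side of it sits C3, which carries H3 and the aldehyde group. On the other side sits C7, which carries H7 and the hydroxyl group. On the product side we find dihydrogen, `[H][H]`, and the cumulene `O=C[CH:3]=[C:1]=[C:8]=[CH:7]O`. So C7-H7 breaks, C3-H3 breaks, and H7-H3 forms. Count the reacting atoms round: H7, C7, C8, C1, C3, H3. That is a ring of six atoms at the saddle point.

What would we say about the barrier with the structures alone? The forecaster reasoned that six electrons in a cyclic array make the step allowed. It reasoned that two strong bonds from carbon to hydrogen must be given up at once over a rigid linear unit, so the barrier should be very large. The forecaster thought that conjugation of the emerging end groups with the cumulene would take something off that barrier.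

For this case the calculation gives a 62.0 kcal/mol barrier in electronic energy at B97-D3/def2-mSVP in the gas phase (above the reactant as the data set optimised it). Against that number, the blind forecast of 72.0 kcal/mol for the barrier in electronic energy at B97-D3/def2-mSVP in the gas phase (above the reactant as the data set optimised it) came out 10.0 kcal/mol too high. Between the two sides the calculation gives a reaction energy of 16.0 kcal/mol in electronic energy at B97-D3/def2-mSVP in the gas phase (between the two sides as the data set optimised them). For the way back it gives a reverse barrier of 46.1 kcal/mol in electronic energy at B97-D3/def2-mSVP in the gas phase (above the products as the data set optimised them together, as one complex).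

Next question: what does the six-membered ring look like at the saddle point? The forecaster expected the new bond between the two hydrogens to be fairly short already, though longer than in dihydrogen itself. The forecaster argued that the hydroxyl group lets H7 depart with hydride-like character, and it reasoned that the aldehyde group makes H3 proton-like. On those grounds it expected the bond at C7 to be stretched somewhat less than the bond at C3.

As a baseline, the calculation gives C7-H7 measuring 1.10 Å in the reactant as the data set optimised it and C3-H3 measuring 1.11 Å. The saddle point shows H7-H3 at 1.02 Å and C7-H7 at 1.48 Å and C3-H3 at 1.55 Å at the transition state. For the hydrogen pair, the forecast of 1.02 Å for H7-H3 came out exactly right, which counts as a hit. For the bond at C7, the forecast of 1.45 Å for C7-H7 came out 0.03 Å too short, which counts as a hit. On the two bonds from carbon to hydrogen side by side: C7-H7 at the transition state, 1.48 Å, is shorter than C3-H3, 1.55 Å.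

How far has each bond come? A word on the yardstick: bond orders are Wiberg bond orders in the IAO basis and charges are IAO charges, at B3LYP-D3(BJ)/def2-SVP on the data set's geometries. On the individual bonds: H7-H3 has made 45% of its change in bond order at the transition state, C7-H7 has made 51% of its change in bond order, and C3-H3 has made 55% of its change in bond order. Over all of them, on average the three forming and breaking bonds stand at 50% of their change in bond order, and the saddle point is central. The carbon chain takes part as well: the calculation gives a C7-C8 bond order of 1.26 at the transition state, a C8-C1 bond order of 2.42 and a C1-C3 bond order of 1.36.

And the polarity that was pictured for the two hydrogens? On H7 the calculation gives 0.16 e on H7 in the reactant as the data set optimised it and 0.00 e on H7 at the transition state. On H3 it gives 0.17 e on H3 in the reactant as the data set optimised it and 0.06 e on H3 at the transition state.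

The answer: a barrier of 62.0 kcal/mol in electronic energy at B97-D3/def2-mSVP in the gas phase (above the reactant as the data set optimised it); a reaction energy of 16.0 kcal/mol in electronic energy at B97-D3/def2-mSVP in the gas phase (between the two sides as the data set optimised them).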